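Next to the metal in this indole complex sit an ethylene and an aryl carbon: `[Pd:5]<-1(<-[CH2:1]=[CH2:6]1)([c:4]1cccc2[nH]cc([C@H]([C@H]3C(=O)N=C(O3)NC)C)c12)([Br:2])<-[P:3](C(C)(C)C)(C(C)(C)C)C>>[Pd:5]1(<-[c:4]2([CH2:6][CH2:1]1)cccc1c2c([C@@H](C)[C@@H]2OC(NC)=NC2=O)c[nH]1)(<-[P:3](C(C)(C)C)(C)C(C)(C)C)[Br:2]`. At the start Pd5 bears di-tert-butylmethylphosphine and bromide. The aryl carbon C4 belongs to the six-membered ring of the indole, and the five-membered ring of that indole carries a side chain with a methyl group and a further five-membered ring, which holds oxygen, nitrogen, a carbonyl and a methylamino group. The drawing shows an insertion of an alkene into a bond between palladium and an aryl carbon. In the drawing C4-C6 forms while Pd5-C6 breaks and Pd5-C4 loosens. OrbMol v2 (a neural network potential) supplied both geometries and energies. At the start C4 stands across Pd5 from Br2, at the end C1 from P3; forms with the ligands rearranged were not computed.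

The forecaster was given the structures, the type of step, the method and a remark on the start, but no number. The forecaster read the alkene as already sitting beside C4, with little reorganisation needed before C4 migrated onto C6. The forecaster reasoned that a neutral complex had a less electrophilic metal than a cationic analogue and that bromide donated strongly, which pointed to a moderate barrier rather than a low one. Some features seemed to take a little off that barrier: the bulky phosphine crowded the plane and favoured collapse to a lower-coordinate product, and the electron-rich aryl carbon was ready to move. It judged that the bulky side chain on the neighbouring ring position also pressed the aryl towards the alkene and relieved strain as the ring turned, while ethylene had no substituents to hinder the approach. For the saddle point the forecaster pictured a compact arrangement of Pd5, C4, C6 and C1, with the aryl carbon keeping its bonding to the metal while its orbital was shared with C6. The forecaster judged that trading a carbon-carbon pi bond for a sigma bond was favourable, yet it reasoned that a weak arene contact was poor compensation for the lost alkene hold.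

Now for the path itself. The alkene starts near the plane of the other ligands, so no turn from an upright form is in the barrier. Take the new carbon-carbon bond first. C4-C6 is 2.69 Å in the starting form, 1.99 Å at the top of the barrier and 1.52 Å in the final form. The guess of 2.02 Å for C4-C6 in the transition structure proved 0.03 Å too long. Then comes the bond from the metal to the aryl carbon. Pd5-C4 is 2.01 Å in the starting form and 2.12 Å at the top of the barrier. The guess for Pd5-C4 at the transition state, 2.08 Å, was 0.04 Å too short. The alkene carbons come next. At the top of the barrier Pd5-C6 comes to 2.36 Å; it is 2.41 Å in the starting form and 2.72 Å in the final form. In the starting form C1-C6 is 1.35 Å, at the top of the barrier 1.41 Å, in the final form 1.50 Å. Pd5-C1 runs from 2.10 Å at the top of the barrier to 2.01 Å in the final form. The angle C4-Pd5-C1 goes from 105° in the starting form to 88° at the top of the barrier. The other ligands move too. At the top of the barrier Pd5-Br2 reads 2.53 Å; it is 2.60 Å in the starting form and 2.46 Å in the final form. Pd5-P3 runs from 2.35 Å through 2.41 Å at the top of the barrier to 2.47 Å. The final drawing has Pd5, C1, C6 and C4 in a four-membered ring, with C1 now an alkyl carbon on Pd5.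

OrbMol v2 aims to copy ωB97M-V/def2-TZVPD, and a small network trained at this level on like steps corrected its electronic energies. At the end C4 still fills a site on Pd5, and the drawing gives this looser hold as an arrow. The zero is the starting form, in gas-phase electronic energy. The step climbs a 10.8 kcal/mol barrier. The barrier belongs to a single initial conformer. The final form faces a return barrier of 16.6 kcal/mol. The guess for the barrier, 17.0 kcal/mol, turned out 6.2 kcal/mol too high. The end lies 5.8 kcal/mol below the start. The guess for the end minus the start, -13.0 kcal/mol, came out 7.2 kcal/mol too low. The earlier and later steps of the cycle were not computed.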